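Look at what sits on the reacting atoms, as drawn: `C=CC[N+:6](=[CH2:9])[O-:4].CC(=O)N[CH:7]=[CH2:1]>>C=CC[N:6]1[CH2:9][C@H:7](NC(C)=O)[CH2:1][O:4]1`. As drawn, from left to right, this step is a 1,3-dipolar cycloaddition of a nitrone to an alkene.

Start with the left-hand molecule, `C=CC[N+:6](=[CH2:9])[O-:4]`. What does its reacting unit hold? Three atoms in a chain: C9, N6 and O4. C9 is a methylene carbon, with two hydrogens beside its double bond to N6. N6 carries the formal positive charge and, as its third substituent, an allyl group, whose carbon-carbon double bond stands unchanged on both sides of the arrow. O4 carries the formal negative charge and is bonded to N6 alone.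

Now the partner, `[CH2:1]=[CH:7]NC(C)=O`. Here the reacting unit is the double bond between C7 and C1. C1 is a terminal methylene carbon with two hydrogens. C7 bears one hydrogen and the nitrogen of an acetamide group, so the amide nitrogen stands directly on a reacting atom. The carbonyl of that group stays as drawn.

Which atom meets which? The labels tell you. The bond C9-C7 forms, and the bond O4-C1 forms. In the same step C9-N6 drops to a single bond, and C7-C1 drops to a single bond.

What is new in the product? A five-membered ring of N6, C9, C7, C1 and O4, closed by those two new bonds. N6 and O4 carry no formal charge now, N6 still bears the allyl group, and C7 is drawn as a stereocentre bearing the acetamide nitrogen.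

Electronic energies in the gas phase, barriers from the separated molecules; both levels on geometries from B3LYP-D3(BJ)/def2-SVP. The path computed for this step runs through the endo saddle point. The barrier of this step: 10.7 kcal/mol at B3LYP-D3(BJ)/def2-SVP; 16.4 kcal/mol at ωB97M-V/def2-TZVP; the move, +5.7 kcal/mol. Of its class 299 steps are computed alike: for them that move has a median of +5.3 kcal/mol, and eight of ten lie between +4.1 kcal/mol and +6.8 kcal/mol: this step lies inside that span. For a next step of this class computed alike: add the class's median to the barrier at B3LYP-D3(BJ)/def2-SVP and allow for 1.5 kcal/mol: so near the sum came to the barrier at ωB97M-V/def2-TZVP in eight of ten or more of these steps. On this step itself 10.7 kcal/mol with the median added gives 16.0 kcal/mol, 0.4 kcal/mol from the 16.4 kcal/mol at ωB97M-V/def2-TZVP: within that allowance.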